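Question: in `C[Si](C)(C)C[C:9]1=[CH:7][CH2:4]O[CH2:5]1>>C[Si](C)(C)C[c:9]1[cH:7][cH:4]o[cH:5]1.[H][H]`, which bonds change between which atoms, and how far and which way is the barrier of this step corrected, with what margin for a further reaction of its class?

The reactant `C[Si](C)(C)C[C:9]1=[CH:7][CH2:4]O[CH2:5]1` is a dihydrofuran: a five-membered ring of four carbons and one oxygen, with one carbon-carbon double bond, C7-C9. The ring oxygen stands between C4 and C5, the two reacting carbons, and each of these is a methylene group of the ring. C4 bears H4 and a second hydrogen; C5 bears H5 and a second hydrogen. C4 is bonded to C7, which bears one hydrogen. C5 is bonded to C9, which bears the one substituent of the ring: a methylene group linked to a silicon atom with three methyl groups on it. This substituent thus stands on a ring atom next to C5 and on neither reacting carbon. The step drawn here, read from left to right, is a loss of dihydrogen from a five-membered ring (a 1,4-elimination across the ring).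

Two bonds break: H4-C4 and C5-H5. One bond forms: H4-H5, which joins two hydrogens from ring carbons on either side of the oxygen. Each of the two carbons holds on to its second hydrogen. The bonds from the ring oxygen to C4 and C5 stand among none of the changes, and neither does any bond of the substituent. The products are dihydrogen `[H][H]` and the furan `C[Si](C)(C)C[c:9]1[cH:7][cH:4]o[cH:5]1`. In its ring C4-C7 rises to a double bond, C9-C5 rises to a double bond and C7-C9 drops to a single bond, while C4 and C5 each now bear one hydrogen.

In this class one molecule passes through the saddle point; level, geometries and harmonic frequencies: B3LYP-D3(BJ)/def2-SVP; an ideal gas, 298.15 K, 1 atm; barriers count from the reactant at its lowest located minimum. Added here are the changes in zero-point energy and thermal enthalpy and the entropy term, which is minus the temperature times the change in entropy. 50.3 kcal/mol in electronic energy, 46.6 kcal/mol in free energy: a correction of -3.7 kcal/mol. In the 159 reactions counted for this class the median correction is -4.1 kcal/mol, four in five from -4.8 kcal/mol to -3.7 kcal/mol; here it lies at the upper end of that range. What to try on a further reaction of the class: take off 4.1 kcal/mol, allow a margin of 0.7 kcal/mol; at least four cases in five stayed inside that. 50.3 kcal/mol less 4.1 kcal/mol leaves 46.2 kcal/mol; computed: 46.6 kcal/mol; the gap, 0.4 kcal/mol, lies inside the margin.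

How often such an estimate holds was counted on some computed cases of the class; for further cases it may hold less often.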